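`CCC/[C:4](C)=[S+:9]/[O-:1].FC(F)(F)[C:7]#[C:6]C(F)(F)F`

Two new bonds have to be made here, C4-C7 and O1-C6, and we write the step out in full: `CCC/[C:4](C)=[S+:9]/[O-:1].FC(F)(F)[C:7]#[C:6]C(F)(F)F>>CCC[C@@:4]1(C)[S:9][O:1][C:6](C(F)(F)F)=[C:7]1C(F)(F)F`. Nothing on this drawing breaks outright. C4-S9 drops to a single bond, and C7-C6 drops to a double bond.

The step drawn here, read from left to right, is a 1,3-dipolar cycloaddition of a sulfine (a thiocarbonyl oxide) to an alkyne.

Let us go through what we have drawn, atom by atom. On the left, C4 carries a methyl group and a propyl group and is doubly bonded to S9. S9 holds the positive formal charge and is also bonded to O1, which holds the negative formal charge. In the other partner, C6 and C7 are joined by the triple bond, and each of them carries one trifluoromethyl group.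

On the right, the formal charges are gone. The atoms C4, S9, O1, C6 and C7 now make up a five-membered ring, and C6 and C7 stay joined inside it, now by a double bond. C4 still carries its methyl and propyl groups, and in the ring it is bonded to S9 and C7.

A few things are open for us. Where on the path does the transition state lie? How high is it? How many stages does the path have? And do C4-C7 and O1-C6 change together or one after the other?

We fix our terms now, ahead of any number. What follows is electronic energy at B3LYP-D3(BJ)/def2-SVP in the gas phase wherever nothing else is named, with each barrier counted from the complex of the two partners. The bond orders are of Wiberg's kind, in the IAO basis.

The things to watch along the path are the lengths and bond orders of the two new bonds. We take our opening look at them here. At 3% of the stretch of the path in which the bonds change the electronic energy at B3LYP-D3(BJ)/def2-SVP in the gas phase is 8.3 kcal/mol above the complex of the two partners, with C4-C7 at 2.82 Å (bond order 0.05), O1-C6 at 2.43 Å (0.09).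

Now we go to the highest point of the climb. Where does it stand? The transition state comes at 41% of the stretch of the path in which the bonds change, and judged by how far the bond changes have come, the transition state is early.

And its height? The calculation finds a 15.0 kcal/mol barrier in electronic energy above the complex of the two partners at B3LYP-D3(BJ)/def2-SVP in the gas phase. Beside that barrier we set a 21.2 kcal/mol barrier in electronic energy above the complex of the two partners at ωB97M-V/def2-TZVP//B3LYP-D3(BJ)/def2-SVP in the gas phase.

What about the shape of the whole path, is it one climb or several? The path has a single stage.

That leaves our question on the two new bonds: together, or one after the other? C4-C7 is half changed at 56% of the stretch of the path in which the bonds change, and O1-C6 is half changed at 51% of that stretch.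

We move on along the path, past the saddle point, and look at the same two bonds once more. At 76% of the stretch of the path in which the bonds change the electronic energy at B3LYP-D3(BJ)/def2-SVP in the gas phase is 11.6 kcal/mol below the complex of the two partners, with C4-C7 at 1.99 Å (bond order 0.77), O1-C6 at 1.43 Å (0.99). At 76% of that stretch the path is not yet at its end: the energy there lies 43.4 kcal/mol above the minimum at the product end of the path. The whole step has a reaction energy in electronic energy between the minima at the two ends of the path at B3LYP-D3(BJ)/def2-SVP in the gas phase that comes to -55.0 kcal/mol. Oxidised sulfur needs a larger basis than def2-SVP. With the geometries unchanged, a better level, ωB97M-V/def2-TZVP, gives this step a reaction energy of -47.2 kcal/mol.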